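`O=C1CC[N+:3](=[CH2:4])[N-:8]1.COC(=O)C[C:2]#[CH:1]>>COC(=O)C[C:2]1=[CH:1][N:8]2C(=O)CC[N:3]2[CH2:4]1`

`O=C1CC[N+:3](=[CH2:4])[N-:8]1.N#CC[C:2]#[CH:1]>>N#CC[C:2]1=[CH:1][N:8]2C(=O)CC[N:3]2[CH2:4]1`

The pair shown is made of two reactions of a single class: each time, from left to right as drawn, a 1,3-dipolar cycloaddition of an azomethine imine to an alkyne.

Both the (methoxycarbonyl)methyl member and the cyanomethyl member have the same azomethine imine on the left-hand side: a five-membered ring with a carbonyl group in the ring and a methylene group attached to a ring nitrogen. In that molecule N3 carries the positive charge and a double bond to the methylene carbon C4, and N8, bonded to the carbonyl carbon, carries the negative charge. Its partner on the left-hand side is a terminal alkyne, with hydrogen on C1 and the changed group on C2. On the right-hand side of each reaction stands one neutral molecule: two five-membered rings that share a nitrogen-nitrogen bond. That molecule has two bonds the left-hand side lacks, C4-C2 and N8-C1. C4-N3 drops to a single bond, C2-C1 drops to a double bond, and the two formal charges are gone. The one change between the members is the group on C2: (methoxycarbonyl)methyl in one, cyanomethyl in the other. On both sides that group is bonded directly to C2, an atom whose bonds change, through its methylene carbon; the ester or cyano group stands one carbon away from C2.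

The reaction energies compared are electronic ones, from the single level B3LYP-D3(BJ)/def2-SVP; the structures of reactants and products were optimised once, in the gas phase, and both media use them; either member's reaction energy is a difference between the separate, relaxed molecules of the two sides: right-hand side less left-hand side; lower means more negative or less positive, and a lower member is named only where the two differ by more than 1.0 kcal/mol.

The (methoxycarbonyl)methyl member has a reaction energy of -63.0 kcal/mol in the gas phase, the cyanomethyl member one of -63.4 kcal/mol, 0.4 kcal/mol from each other: no lower member is named.

Taken in a conductor-like polarizable continuum model of acetonitrile, the reaction energy is -53.5 kcal/mol in the (methoxycarbonyl)methyl member's case and -55.1 kcal/mol in the cyanomethyl member's; the two differ by 1.6 kcal/mol, with the cyanomethyl member the lower.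

On paper, the cyanomethyl member's reaction forwards and the (methoxycarbonyl)methyl member's backwards add up to an exchange, whose energy is the cyanomethyl member's reaction energy less the (methoxycarbonyl)methyl member's.

The (methoxycarbonyl)methyl member's reaction energy shifts by +9.5 kcal/mol between the gas phase and the conductor-like model of acetonitrile; the cyanomethyl member's shifts by +8.3 kcal/mol; the difference was -0.4 kcal/mol and becomes -1.6 kcal/mol: a change of 1.2 kcal/mol.

For 263 counted pairs from 257 reactions of the class, 0.6 kcal/mol is the median size of a difference's change, 5.7 kcal/mol that of a reaction energy's shift; in eight pairs out of ten the change is 1.3 kcal/mol or less; for the 197 pairs that can be ranked in the gas phase, the ranking in the conductor-like model of acetonitrile is the same in 179, reversed in none and too close to call in 18; this pair was itself counted for the class.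

In the case of one more pair from this class, carry the difference in the gas phase over unchanged; eight times out of ten the difference in the conductor-like model of acetonitrile lies within 1.3 kcal/mol of that; of the 197 ranked pairs the ranking survives in 179; one reaction energy alone shifts by 5.7 kcal/mol in the median, at least double the 0.6 kcal/mol of a difference; whether the continuum model is right in itself, these counts do not say.

This pair's own difference changes by 1.2 kcal/mol between the two settings, within the rule's 1.3 kcal/mol; the call is too close in the gas phase; in the conductor-like model of acetonitrile the lower reaction energy belongs to the cyanomethyl member.

How often such an estimate holds was counted on some computed cases of the class; for further cases it may hold less often.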